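The forecaster could see the drawing of the reaction, the level, the medium and which bonds change. It could see no energy, no distance, no charge and no orbital of the calculation. Everything it wrote had to come from the structures alone.

The drawing comes first: `F[C:1]F.C[C:3](C)=[CH:4]Cl>>C[C:3]1(C)[C:1](F)(F)[C@@H:4]1Cl`.

The step drawn here, read from left to right, is an addition of a singlet carbene to an alkene (cyclopropanation).

Partner A is `F[C:1]F`, which bears C1, and partner B is `C[C:3](C)=[CH:4]Cl`, which bears C3 and C4.

What do the structures show? C1 carries two fluorine atoms. C3 carries two methyl groups, C4 carries one hydrogen and one chlorine, and a double bond joins C3 to C4. In this step C1-C3 and C1-C4 form, and C3-C4 drops to a single bond. The product holds a three-membered ring.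

How high should the barrier be? The forecaster reasoned that the fluorine lone pairs would feed the empty orbital of the carbene and leave it sluggish. The chlorine on C4 should slow the addition a little. The two methyl groups should keep the alkene reactive. The forecaster expected the cost of bringing two molecules together to count in the free energy. It concluded with one figure for the barrier.

Where should the carbene bond more closely? The forecaster reasoned that an electrophilic carbene would sit nearer to C4 than to C3. It argued that this would leave positive charge on C3 beside the two methyl groups. It concluded with one distance for each forming bond.

What should the transition state look like? The forecaster judged that a stabilised carbene in an exergonic step would reach its transition state early.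

Now the calculation, and the climb first. The level is ωB97M-V/def2-TZVP//B3LYP-D3(BJ)/def2-SVP in the gas phase and the energies are given in free energy (harmonic, 1 atm), unless something else is named; a barrier is counted from the separated molecules.

What does reaching the saddle point cost the two molecules, and what do they get back? The 1.4 kcal/mol of electronic energy to distort partner A, the 7.8 kcal/mol of electronic energy to distort partner B and the electronic interaction energy of -7.1 kcal/mol between them add up to the barrier of 2.1 kcal/mol in electronic energy above the separated molecules at B3LYP-D3(BJ)/def2-SVP in the gas phase.

Turning to free energy, the barrier in free energy (harmonic, 1 atm) above the separated molecules in the gas phase, always with the saddle point and the minima on both sides as optimised at B3LYP-D3(BJ)/def2-SVP, comes to 15.2 kcal/mol at B3LYP-D3(BJ)/def2-SVP, 21.0 kcal/mol at M06-2X/def2-TZVP, 17.1 kcal/mol at PBE0-D3(BJ)/def2-TZVP, 20.1 kcal/mol at ωB97X-D/def2-SVP and 23.2 kcal/mol at ωB97M-V/def2-TZVP. The blind forecast of 16.0 kcal/mol for the barrier in free energy (harmonic, 1 atm) above the separated molecules at ωB97M-V/def2-TZVP//B3LYP-D3(BJ)/def2-SVP in the gas phase was 7.2 kcal/mol too low.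

The other end of the step is the ring itself. The calculation arrives there with a reaction energy in free energy (harmonic, 1 atm) between the separate, relaxed molecules of the two sides at ωB97M-V/def2-TZVP//B3LYP-D3(BJ)/def2-SVP in the gas phase that comes to -29.0 kcal/mol.

How far apart are the atoms at the saddle point? For the bond to the carbon with the two methyl groups, the optimised structure has a C1-C3 distance of 2.54 Å at the transition state. The forecast of 2.65 Å for C1-C3 was 0.11 Å too long, which counts as a hit.

The bond to the carbon with the chlorine comes next, and the same structure has a C1-C4 distance of 1.95 Å. The forecast of 2.15 Å for C1-C4 was 0.20 Å too long.

At the other end of the path the same two bonds show a C1-C3 distance of 1.50 Å at the product end of the path and a C1-C4 distance of 1.49 Å.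

What passes between the partners on the way up? By bond order is meant the Wiberg bond order in the IAO basis, by charge the IAO charge, at B3LYP-D3(BJ)/def2-SVP. The orbitals that face each other are the HOMO of partner B at -6.5 eV at B3LYP-D3(BJ)/def2-SVP and the LUMO of partner A at -2.4 eV at B3LYP-D3(BJ)/def2-SVP. The gap from the HOMO of partner B to the LUMO of partner A at B3LYP-D3(BJ)/def2-SVP, 4.1 eV, is smaller than the gap from the HOMO of partner A to the LUMO of partner B at B3LYP-D3(BJ)/def2-SVP, 8.4 eV. In the computed saddle point, partner A has taken up 0.17 e of charge at the transition state.

How do the bonds change along the path? Along the path the bonds change in one stage.

And how far have they come at the saddle point? The structure carries a bond order of 0.32 for C1-C3 at the transition state, a bond order of 0.47 for C1-C4 and a bond order of 1.42 for C3-C4. Counted between the two ends of the path, C1-C3 has made 33% of its change in bond order, and C1-C4 has made 49% of its change in bond order. The two forming bonds have made 41% of their change in bond order on average. The blind forecast that the transition state would be early does not hold: this is a central transition state.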